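`C=CC[N+:4](=[CH2:5])[O-:8].C[C:7]([N+](=O)[O-])=[CH2:3]>>C=CC[N:4]1[CH2:5][C@@:7](C)([N+](=O)[O-])[CH2:3][O:8]1`

`CC[N+:4](=[CH2:5])[O-:8].C[C:7]([N+](=O)[O-])=[CH2:3]>>CC[N:4]1[CH2:5][C@@:7](C)([N+](=O)[O-])[CH2:3][O:8]1`

Taken from left to right as drawn, each of the two reactions is a 1,3-dipolar cycloaddition of a nitrone to an alkene.

One group separates the two reactions: the allyl member carries an allyl group on N4, and the ethyl member carries an ethyl group there. On the left-hand side of each reaction stand two molecules. One is the nitrone, with a double bond between N4 and C5 and with O8 attached to N4; N4 bears a positive formal charge and O8 a negative one. The other, the same in both members, is an alkene with a methylene end, C3, and a second carbon, C7, that bears a methyl group and a nitro group. On the right-hand side of each reaction stands one molecule, built around a ring of five atoms: N4, C5, C7, C3 and O8. Two new bonds appear there, C5-C7 and O8-C3. C5-N4 drops to a single bond, and C7-C3 drops to a single bond. N4 and O8 carry no formal charge in the ring. On both sides the changed group sits on N4, an atom whose bonds change, one atom away from C5 and O8.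

Either member's reaction energy is a difference between the separate, relaxed molecules of the two sides: right-hand side less left-hand side; neither the kind of energy nor the medium changes: each number is an electronic reaction energy in the gas phase; the structures of reactants and products were optimised once, at B3LYP-D3(BJ)/def2-SVP, and both levels use them; two reaction energies within 1.0 kcal/mol of each other are too close to call; otherwise the more negative one is named as the lower.

At B3LYP/def2-SVP, -23.3 kcal/mol is computed as the reaction energy of the allyl member, -22.8 kcal/mol as that of the ethyl member: a difference of 0.5 kcal/mol, too close to call.

Taken at B3LYP-D3(BJ)/def2-SVP, the reaction energy is -31.7 kcal/mol in the allyl member's case and -30.0 kcal/mol in the ethyl member's: a difference of 1.7 kcal/mol, and the allyl member lies lower.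

Subtracting the allyl member's reaction energy from the ethyl member's gives the energy of a formal exchange: the ethyl member's reaction forwards, the allyl member's backwards.

The allyl member's reaction energy shifts by -8.4 kcal/mol between B3LYP/def2-SVP and B3LYP-D3(BJ)/def2-SVP; the ethyl member's shifts by -7.2 kcal/mol; the difference was +0.5 kcal/mol and becomes +1.7 kcal/mol: a change of 1.2 kcal/mol.

From 654 reactions of this class 542 pairs were formed and counted: a pair's difference changes by a median of 0.6 kcal/mol, against 7.2 kcal/mol for a reaction energy alone, both as sizes; in eight pairs out of ten the change is 1.2 kcal/mol or less; a lower member is named at B3LYP/def2-SVP in 382 pairs; at B3LYP-D3(BJ)/def2-SVP that member stays lower in 344, gives way in 2, and the call is too close in 36; the pairs counted for the class include this pair.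

For a pair of the class that was not counted, take the difference at B3LYP-D3(BJ)/def2-SVP to be its value at B3LYP/def2-SVP: within 1.2 kcal/mol of that value eight times out of ten; in 344 of the 382 ranked pairs the lower member stays the same; single reaction energies are shifted at least twice as much, 7.2 kcal/mol against 0.6 kcal/mol in the median; the counts compare one setting with the other and give no verdict on either level.

Carried over unchanged, this pair's difference would be off by 1.2 kcal/mol, within the 1.2 kcal/mol allowed; and a ranking is possible at B3LYP-D3(BJ)/def2-SVP (the allyl member lower) but not at B3LYP/def2-SVP.

How often such an estimate holds was counted on some computed cases of the class; for further cases it may hold less often.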